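`C[O:4][C@@H:5](C)[CH2:6][O:2]N`

The ring of four atoms in which the bonds change at the saddle point, C5, O4, C6 and O2, belongs to the reaction `C[O:4][C@@H:5](C)[CH2:6][O:2]N>>C[O:4][CH2:6][C@@H:5](C)[O:2]N`. The steps classed with this one are steps that start from one molecule, taken from two public data sets and computed anew; they share one pattern of bonds with it: two carbon-oxygen bonds form and two carbon-oxygen bonds break. Membership goes by the changing bonds and by which of them share an atom, not by what else the molecule bears; the largest member has 9 non-hydrogen atoms. The reactant is an open-chain molecule with a propane skeleton, in which C5 is the central carbon and C6 a terminal one. C5 is a stereocentre and bears a methyl group, one hydrogen and O4. O4 links C5 to a methyl group of its own, and the two form a methoxy group. C6 is a methylene carbon, bonded to C5 and to O2. O2 links C6 to an amino group, whose nitrogen bears two hydrogens and no other atom. The reactant is drawn without formal charges and without a ring. C5 and C6 are directly bonded, so the two oxygen atoms stand on neighbouring carbons. Beyond its carbon, each oxygen carries one group: a methyl group on O4 and the amino group on O2. C5-O4 breaks and C6-O2 breaks; C5-O2 forms and C6-O4 forms. In the product, C5 bears O2 with its amino group, beside the methyl group and the hydrogen, and C6 bears O4 with its methyl group, beside two hydrogens. Both barriers count from the minimum at the reactant end of the path, at B3LYP-D3(BJ)/def2-SVP, with geometries and harmonic frequencies of that level, as an ideal gas at 298.15 K and 1 atm; in this class one molecule passes through the saddle point. Three terms lead from the electronic barrier to the free energy of activation: zero-point energy, thermal enthalpy, and minus the temperature times the entropy, each as a change. In electronic energy the barrier is 78.7 kcal/mol, in free energy 75.1 kcal/mol: this step's correction comes to -3.6 kcal/mol. 127 steps of the class are counted: their median correction is -3.5 kcal/mol, and four of five run from -4.9 kcal/mol to -2.6 kcal/mol; this step's correction lies inside that range. Taking 3.5 kcal/mol off the electronic barrier of each of these steps gave the one in free energy to within 1.4 kcal/mol in at least four cases in five: the margin to keep. 78.7 kcal/mol less 3.5 kcal/mol leaves 75.2 kcal/mol; computed: 75.1 kcal/mol; the gap, 0.1 kcal/mol, lies inside the margin.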